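`C/[CH:5]=[CH:9]/[CH:2]=[CH:7]/C#N.C[C:6]#[C:1]C#N>>C[C@H:5]1[CH:9]=[CH:2][C@@H:7](C#N)[C:6](C)=[C:1]1C#N`

`CO/[CH:7]=[CH:2]/[CH:9]=[CH:5]/C.C[C:6]#[C:1]C#N>>CO[C@@H:7]1[CH:2]=[CH:9][C@H:5](C)[C:1](C#N)=[C:6]1C`

The two reactions drawn here belong to one class: read from left to right, each is a Diels-Alder reaction with an alkyne as the dienophile.

What stays the same in the cyano member and the methoxy member is the alkyne, which has a methyl group on C6 and a cyano group on C1, and the diene chain of C5, C9, C2 and C7, which has a methyl group on C5. In both reactions two bonds form, C5-C1 and C7-C6. No connection between two atoms is broken in the drawing. C1-C6 drops from a triple to a double bond, C5-C9 and C2-C7 each drop to a single bond, and C9-C2 rises to a double bond. The one group that differs stands on C7: the cyano member carries a cyano group there, joined through its carbon, and the methoxy member carries a methoxy group, joined through its oxygen. C7 is an end of the diene and takes part in the new bond C7-C6, so the varied group sits directly on an atom that gains a bond. Each product is a six-membered carbon ring running C5, C9, C2, C7, C6, C1, with double bonds at C9-C2 and C1-C6. The product of the cyano member has cyano groups on C7 and C1; the product of the methoxy member has a methoxy group on C7 and a cyano group on C1.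

The two barriers have the same kind of zero: the separated molecules; no structure is optimised anew for either level: the geometries are those of B3LYP-D3(BJ)/def2-SVP; the kind of energy and the medium stay the same throughout: electronic energy, in the gas phase; which barrier is the lower is said only for gaps over 1.0 kcal/mol. The cyano member's barrier stands at 17.5 kcal/mol and the methoxy member's at 15.8 kcal/mol at B3LYP-D3(BJ)/def2-SVP, a gap of 1.7 kcal/mol with the methoxy member as the lower. The cyano member comes to a barrier of 20.2 kcal/mol at B3LYP-D3(BJ)/def2-TZVP, the methoxy member to one of 18.9 kcal/mol; the gap is 1.3 kcal/mol, and the lower barrier is the methoxy member's. Going from B3LYP-D3(BJ)/def2-SVP to B3LYP-D3(BJ)/def2-TZVP, the barrier of the cyano member moves by +2.7 kcal/mol, that of the methoxy member by +3.1 kcal/mol; the methoxy member's barrier less the cyano member's makes a gap of -1.7 kcal/mol before the change and of -1.3 kcal/mol after, a move of 0.4 kcal/mol. Taking the counted pairs of the class together, 97 pairs of 133 reactions, the median size of a barrier's move is 2.6 kcal/mol, that of a gap's move 0.2 kcal/mol; 0.5 kcal/mol or less is the move of eight gaps in ten; the order that is called at B3LYP-D3(BJ)/def2-SVP, in 62 pairs, stands at B3LYP-D3(BJ)/def2-TZVP in 56, is turned round in none and is too close to call in 6; this pair is one of those counted. Should a further pair of this class come up, the gap at B3LYP-D3(BJ)/def2-TZVP is usually found within 0.5 kcal/mol of the gap at B3LYP-D3(BJ)/def2-SVP; against a gap's 0.2 kcal/mol, a barrier's own median move is 2.6 kcal/mol: twice as much or more; none of these numbers says how accurate either level is. The gap of this pair moves by 0.4 kcal/mol, which lies within the 0.5 kcal/mol that covers eight cases of ten; the pair's order holds: the methoxy member has the lower barrier at B3LYP-D3(BJ)/def2-SVP and at B3LYP-D3(BJ)/def2-TZVP.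

How often such an estimate holds was counted on some computed cases of the class; for further cases it may hold less often.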